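The question is this: in the reaction `O=[C:8]=[CH2:5].CS[CH:1]=[C:9]=O>>CS[C@H:1]1[C:8](=O)[CH2:5][C:9]1=O`, which bonds change between the labelled atoms, what does each reacting atom carry, and what barrier does the calculation give for the step? The groups at the reacting atoms can be read off directly: in `[CH2:5]=[C:8]=O` the methylene end C5 bears two hydrogens and the neighbouring carbon C8 bears the oxygen, while in `CS[CH:1]=[C:9]=O` C1 bears a hydrogen and a methylthio group and the neighbouring carbon C9 bears the oxygen. The step drawn here, read from left to right, is a [2+2] cycloaddition of two ketenes to a cyclobutane-1,3-dione. The two molecules differ at one atom: C5 holds hydrogens alone, whereas C1 holds the sulfur of the methylthio group. The partners are joined crosswise. C5 of the unsubstituted ketene bonds to C9 of the substituted ketene, and C5-C9 forms. C1 of the substituted ketene bonds to C8 of the unsubstituted ketene, and C8-C1 forms. Two bonds form in this way. In the unsubstituted ketene C5-C8 drops to a single bond, and in the substituted ketene C1-C9 drops to a single bond. The two carbon-oxygen double bonds, at C8 and at C9, stand as drawn on both sides of the arrow, and the sulfur keeps its bonds to C1 and to the methyl group. What is new in the product is a four-membered carbon ring of C1, C8, C5 and C9: C8 and C9 are now ketone carbons, C5 is a methylene group between them, and C1 holds its hydrogen and its methylthio group between the same two carbons. Barriers from the separated molecules, in electronic energy, in the gas phase, on geometries optimised at B3LYP-D3(BJ)/def2-SVP. +0.3 kcal/mol: by so much this step's barrier moves from M06-2X/def2-TZVP, 18.6 kcal/mol, to ωB97M-V/def2-TZVP, 18.9 kcal/mol. Eight of ten of the 99 steps of its class computed alike show a move between -1.3 kcal/mol and +0.2 kcal/mol, with a median of -0.4 kcal/mol: this step lies over the upper end of that span. Between M06-2X/def2-TZVP and ωB97M-V/def2-TZVP the class's median move is small, -0.4 kcal/mol: on a next step of this class computed alike it is the allowance that counts: 0.9 kcal/mol around the barrier at M06-2X/def2-TZVP with the median added, as in eight of ten or more of these steps. For this step the sum is 18.2 kcal/mol and the barrier at ωB97M-V/def2-TZVP 18.9 kcal/mol: 0.7 kcal/mol apart, within the allowance.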